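`Fc1cccc(-c2cc[n:4]cc2)c1.[CH2:7]1[O:1][O:5]1`

The nitrogen N4 of `Fc1cccc(-c2cc[n:4]cc2)c1` carries no substituent of its own. Its neighbours on either side are unsubstituted ring carbons, and the fluorophenyl group stands on the ring carbon opposite N4, with the fluorine meta to the bond between the two rings. The partner, `[CH2:7]1[O:1][O:5]1`, is a three-membered ring of one methylene carbon and two oxygens. In that ring, O1 and O5 are bonded to each other and each is bonded to C7. The reaction as drawn is `Fc1cccc(-c2cc[n:4]cc2)c1.[CH2:7]1[O:1][O:5]1>>Fc1cccc(-c2cc[n+:4]([O-:1])cc2)c1.[CH2:7]=[O:5]`. As drawn, from left to right, this step is an oxidation of a pyridine at nitrogen to its N-oxide by a dioxirane. On the drawn structures, N4-O1 forms, while O1-O5 and O1-C7 break. O5-C7 rises to a double bond, and C7 and O5 remain as `C=O`. The product ring carries a formal positive charge on N4 and a formal negative charge on O1.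

The saddle point and the minima on both sides were optimised at B3LYP-D3(BJ)/def2-SVP in the gas phase, and each other level discussed here is a single point on those structures. The discussion concerns this one saddle point and passes no judgement on which level is right. How high does the saddle point lie above the separated molecules, how far does that number differ from level to level, and what reaction energy does each level assign?

The setting, unless another is named: electronic energy, B3LYP-D3(BJ)/def2-SVP, the gas phase, with a barrier measured from the separated molecules. The level of the geometry itself gives a barrier of 10.1 kcal/mol above the separated molecules, in electronic energy at B3LYP-D3(BJ)/def2-SVP in the gas phase. For the two sides of the step, the calculation finds a reaction energy of -34.9 kcal/mol between the separate, relaxed molecules of the two sides, in electronic energy at B3LYP-D3(BJ)/def2-SVP in the gas phase.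

A first single point on these structures gives the step a barrier of 13.9 kcal/mol above the separated molecules, in electronic energy at PBE0-D3(BJ)/def2-SVP//B3LYP-D3(BJ)/def2-SVP in the gas phase. With B3LYP-D3(BJ)/def2-SVP as the reference, PBE0-D3(BJ)/def2-SVP//B3LYP-D3(BJ)/def2-SVP gives a barrier, counted from the separated molecules, that is 3.8 kcal/mol higher, in electronic energy in the gas phase. Between the two sides, this single point places a reaction energy of -33.4 kcal/mol between the separate, relaxed molecules of the two sides, in electronic energy at PBE0-D3(BJ)/def2-SVP//B3LYP-D3(BJ)/def2-SVP in the gas phase.

The remaining single point gives the step a barrier of 24.2 kcal/mol above the separated molecules, in electronic energy at M06-2X/6-31G(d)//B3LYP-D3(BJ)/def2-SVP in the gas phase. Its two sides are separated by a reaction energy of -24.4 kcal/mol between the separate, relaxed molecules of the two sides, in electronic energy at M06-2X/6-31G(d)//B3LYP-D3(BJ)/def2-SVP in the gas phase. With B3LYP-D3(BJ)/def2-SVP as the reference, M06-2X/6-31G(d)//B3LYP-D3(BJ)/def2-SVP gives a barrier, counted from the separated molecules, that is 14.1 kcal/mol higher, in electronic energy in the gas phase. Outside that comparison, ωB97M-V/def2-TZVP, which benchmarks usually find more accurate, gives this step a barrier of 20.8 kcal/mol and a reaction energy of -27.1 kcal/mol on the same geometries.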